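The forecaster's first thought on seeing the two structures would go to the carbonate oxygen on the double bond.

The step as drawn is `[CH:6]#[N+:5][NH-:2].COC(=O)O[C:1]1=[CH:7]CCCC1>>COC(=O)O[C@:1]12CCCC[C@H:7]1[CH:6]=[N:5][NH:2]2`. The step drawn here, read from left to right, is a 1,3-dipolar cycloaddition of a nitrile imine to an alkene. Partner A is `[CH:6]#[N+:5][NH-:2]`, which bears N2, N5 and C6, and partner B is `COC(=O)O[C:1]1=[CH:7]CCCC1`, which bears C1 and C7.

What can be read off the drawing? In partner A, C6 carries one hydrogen and is triply bound to N5, which bears the formal positive charge. N2 carries the other hydrogen and the formal negative charge. In partner B, a six-membered ring holds a double bond from C1 to C7, and C1 bears the oxygen of the carbonate group. Two bonds form, C6-C7 and N2-C1, so a five-membered ring closes onto the six-membered one. In the product as drawn, C6 is doubly bound to N5, N5 is singly bound to N2, and C7-C1 has dropped to a single bond.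

How long should the forming bonds be at the transition state? The forecaster reasoned that the carbonate oxygen would feed lone-pair density into the double bond. It reasoned that C7 would then be the nucleophilic end of the alkene. The forecaster judged C6 the most electrophilic site of the dipole, and it thought N2 the softer end. The forecaster mistakenly assumed C1 to be the less electrophilic alkene carbon, though the oxygen makes C1 the more electrophilic one, and it expected the substitution at C1 to hold that end back. The forecaster expected C6-C7 to be the shorter forming distance, and N2-C1 should stay the longer one.

How high should the barrier be? The forecaster judged the parent dipole very reactive and the alkene polarized, and it expected both to ease the climb. The trisubstituted double bond should work the other way, and so should the lost freedom of motion. The forecaster concluded with one figure for the climb from the complex of the two partners.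

Where should the transition state lie on the path? The forecaster reasoned that two new sigma bonds and a ring, built from a high-energy dipole, should make the step strongly exergonic. It concluded that the transition state should be early, with both forming bonds still long.

What does the calculation make of the geometry? The optimised transition state has C6-C7 measuring 2.31 Å at the transition state. The forecast of 2.15 Å for C6-C7 turned out 0.16 Å too short. Beside it stands N2-C1 measuring 2.34 Å. For the nitrogen-carbon contact, the forecast of 2.50 Å for N2-C1 turned out 0.16 Å too long. At the other end of the path stand C6-C7 measuring 1.51 Å at the product end of the path and N2-C1 measuring 1.44 Å.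

What moves at the top of the path? The mode that crosses it carries a single imaginary frequency of 437i cm-1. Of the stretching of the two forming bonds in the imaginary mode, C6-C7 makes up 62%. Of the stretching of the two forming bonds in the imaginary mode, N2-C1 makes up 38%. Along the way there is one thing to record about the course of the step: the path has a single stage.

Which pairing of frontier orbitals has the narrower gap? Partner A has the HOMO of partner A at -6.5 eV at B3LYP-D3(BJ)/def2-SVP and the LUMO of partner A at -0.7 eV at B3LYP-D3(BJ)/def2-SVP. Partner B has the HOMO of partner B at -6.6 eV at B3LYP-D3(BJ)/def2-SVP and the LUMO of partner B at 0.3 eV at B3LYP-D3(BJ)/def2-SVP. The gap from the HOMO of partner B to the LUMO of partner A at B3LYP-D3(BJ)/def2-SVP, 5.9 eV, is smaller than the gap from the HOMO of partner A to the LUMO of partner B at B3LYP-D3(BJ)/def2-SVP, 6.8 eV.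

How far have the bonds travelled at the transition state? The charges are IAO charges and the bond orders are of Wiberg's kind, in the IAO basis, at B3LYP-D3(BJ)/def2-SVP. The bond order of C6-C7 at the transition state, 0.28, and that of N2-C1, 0.23, are about the same. C6-C7 has covered 28% of the way to its product bond order at the transition state, and N2-C1 has covered 23% of the way to its product bond order. Among the bonds present from the start, the calculation shows a bond order of 2.13 for C6-N5, a bond order of 1.59 for C7-C1 and a bond order of 1.46 for N5-N2. On average the two forming bonds stand at 25% of their change in bond order. The blind forecast that the transition state would be early holds: the saddle point is early.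

That leaves the energies. Here the level is ωB97M-V/def2-TZVP//B3LYP-D3(BJ)/def2-SVP in the gas phase, energies are told in free energy (harmonic, 1 M) and a barrier is measured from the complex of the two partners, save where something else is named. The step as a whole comes with a reaction energy that comes to -58.1 kcal/mol in free energy (harmonic, 1 M) between the minima at the two ends of the path at ωB97M-V/def2-TZVP//B3LYP-D3(BJ)/def2-SVP in the gas phase. For the climb itself, the calculation arrives at a barrier of 18.8 kcal/mol in free energy (harmonic, 1 M) above the complex of the two partners at ωB97M-V/def2-TZVP//B3LYP-D3(BJ)/def2-SVP in the gas phase. The blind forecast of 17.0 kcal/mol for the barrier in free energy (harmonic, 1 M) above the complex of the two partners at ωB97M-V/def2-TZVP//B3LYP-D3(BJ)/def2-SVP in the gas phase turned out 1.8 kcal/mol too low, which counts as a hit.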